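How close can a forecast from the drawn structures alone come to the barrier and the bond lengths of this step?

Begin with what the forecaster could see, and what it could not. It had the structures, the bonds that change, the level and the medium, and it had no number from the calculation. Here is the reaction as drawn: `C(C[NH2+:5][C@@]([O-:2])([C@@](CCCCn1c2NC=NC[C@H](O)c2nc1)(C(N)=O)C)OCC(F)(F)F)C.[nH:4]1[c:8](cccc1)=[O:7]>>C(CCC[C@](C(N)=O)(C)[C@](OCC(F)(F)F)([OH:2])[NH:5]CCC)n1c2NC=NC[C@@H](c2nc1)O.[n:4]1cccc[c:8]1[OH:7]`. The drawing shows a proton relay via 2-pyridone that turns a zwitterionic tetrahedral adduct into the neutral form.

Read the drawing with care. On the left, one carbon carries both N5, a positively charged nitrogen with H5 on it, and O2, a negatively charged oxygen. The pyridone beside it has H4 on the ring nitrogen N4 and O7 on C8. On the right, the former H4 sits on O2 and the former H5 sits on O7, so two bonds form, O2-H4 and H5-O7, and two break, N5-H5 and N4-H4.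

The forecaster reasoned that separated charges on atoms bound to the same carbon would be very costly in the gas phase. It expected O2 to be far more basic than N4, so H4 should run ahead of H5. The forecaster pictured H4 mostly on O2 at the transition state, and it reasoned that the O2-H4 bond would be somewhat longer than a finished hydroxyl bond. The pyridone should then turn anion-like and pull on H5. The forecaster expected the N5-H5 bond to be clearly stretched but short of full transfer, since the ammonium and the protonated oxygen on the ring should have comparable acidities. The forecaster judged the reactant to be high-lying and tightly bound, and it reasoned that this would keep the electronic barrier down. Loss of zero-point energy in the two moving protons should bring it down further. The forecaster concluded with one value for the free energy barrier and one length for each of these two bonds.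

Now to the calculation. Behind structures and energies stands OrbMol v2, a neural network potential. The measure is gas-phase free energy (low modes after Grimme, 298 K, 1 atm), from the starting minimum; at the reactant end the molecules lie together as a single complex. The calculation arrives at a barrier of 2.9 kcal/mol. The blind forecast of 2.5 kcal/mol for the barrier lay 0.4 kcal/mol too low. The barrier starts from a single arrangement and conformer of the partners, and a lower one may exist.

Next come the four bonds to hydrogen. GFN2-xTB gave the Wiberg bond orders. Take H4 to begin with. On the pyridone, it sits at an N4-H4 distance of 1.04 Å at the start of the path, against an N4-H4 distance of 1.35 Å in the transition structure. The two bonds around H4 come with an N4-H4 bond order of 0.36 and an O2-H4 bond order of 0.50. On the O2 side, the product has O2-H4 measuring 0.99 Å at the product end of the path, against an O2-H4 distance of 1.14 Å at the saddle. The forecast of 1.10 Å for O2-H4 came out 0.04 Å too short.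

Now turn to H5. At O7, the pyridone carries an H5-O7 bond order of 0.22 and an O7-C8 bond order of 1.36. For the new bond to O7, the product has an H5-O7 separation of 0.99 Å at the product end, against an H5-O7 distance of 1.45 Å in the transition state. On N5, the bond to H5 comes with an N5-H5 bond order of 0.66. The reactant holds H5 at an N5-H5 distance of 1.04 Å at the path's reactant end, against an N5-H5 distance of 1.12 Å at the transition state. The guess of 1.20 Å for N5-H5 was 0.08 Å too long. The potential was trained to match ωB97M-V/def2-TZVPD. The energy of the saddle point was lowered by three tenths of a kcal/mol, a shift fitted to DFT on like steps. A hydrogen bond that is not drawn joins a hydrogen on nitrogen of the substrate to O2 at all three points.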